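`C[O:7][C:8]Cl.CC(C)(C)[SiH:9](C)C`

Student: When someone quotes the barrier of this carbene step, which number do they mean?

Tutor: Several numbers carry that name, all for one saddle point, so let us start from the molecules. C8 carries a chlorine atom and, through O7, a methoxy group, and nothing else as drawn. Si9 carries the hydrogen H9, two methyl groups and a tert-butyl group. The reaction as drawn runs `C[O:7][C:8]Cl.CC(C)(C)[SiH:9](C)C>>CC(C)(C)[Si:9](C)(C)[C@@H:8](Cl)[O:7]C`. The step drawn here, read from left to right, is an insertion of a singlet carbene into the Si-H bond of a hydrosilane. In the product C8 holds both Si9 and the former H9: C8-Si9 forms, C8-H9 forms, and Si9-H9 breaks.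

Three questions stay open. How high is the saddle point, and counted from where? How far does that number move when the level changes on the same geometries? And what does a continuum around the molecules do to it?

For what comes, energies are given in electronic energy at ωB97M-V/def2-TZVP//B3LYP-D3(BJ)/def2-SVP in the gas phase and a barrier is counted from the separated molecules, unless something else is named. On that footing the saddle point has a barrier of 7.6 kcal/mol above the separated molecules, in electronic energy at ωB97M-V/def2-TZVP//B3LYP-D3(BJ)/def2-SVP in the gas phase. Two molecules offer a second starting point, the complex that they form. Counted from there, the same saddle point has a barrier of 11.2 kcal/mol above the complex of the two partners, in electronic energy at ωB97M-V/def2-TZVP//B3LYP-D3(BJ)/def2-SVP in the gas phase. The distance between the two zeros can also be read at the level of the geometries. Counted from the complex of the two partners the barrier in electronic energy at B3LYP-D3(BJ)/def2-SVP in the gas phase is 5.4 kcal/mol higher than counted from the separated molecules. The depth of the complex is no sharp number here: in a double-zeta basis close partners borrow each other's basis functions, and that lowers both the complex and the transition state by a few kcal/mol against the separated molecules.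

Now keep the structures fixed and vary the level. Side by side, the barrier in electronic energy above the separated molecules in the gas phase, always with the saddle point and the minima on both sides as optimised at B3LYP-D3(BJ)/def2-SVP, comes to 5.1 kcal/mol at B3LYP-D3(BJ)/def2-SVP, 13.7 kcal/mol at B3LYP/6-31G(d), 6.4 kcal/mol at B3LYP-D3(BJ)/6-31G(d), 7.2 kcal/mol at ωB97X-D/def2-SVP and 7.6 kcal/mol at ωB97M-V/def2-TZVP. Each value can also be read against the level of the geometries. First, going from B3LYP-D3(BJ)/def2-SVP to B3LYP/6-31G(d)//B3LYP-D3(BJ)/def2-SVP, in electronic energy in the gas phase, raises the barrier, counted from the separated molecules, by 8.6 kcal/mol. Next, going from B3LYP-D3(BJ)/def2-SVP to B3LYP-D3(BJ)/6-31G(d)//B3LYP-D3(BJ)/def2-SVP, in electronic energy in the gas phase, raises the barrier, counted from the separated molecules, by 1.3 kcal/mol. For the third comparison, going from B3LYP-D3(BJ)/def2-SVP to ωB97X-D/def2-SVP//B3LYP-D3(BJ)/def2-SVP, in electronic energy in the gas phase, raises the barrier, counted from the separated molecules, by 2.1 kcal/mol.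

Last comes the medium, with two continuum models for each of two solvents. With the first solvent, the barrier, counted from the separated molecules, rises by 3.3 kcal/mol on the way from the gas phase into a conductor-like polarizable continuum model of acetonitrile, at B3LYP-D3(BJ)/def2-SVP, in electronic energy. With the second model of that solvent, the barrier, counted from the separated molecules, rises by 1.8 kcal/mol on the way from the gas phase into the SMD (solvation model based on density) continuum model of acetonitrile, at B3LYP-D3(BJ)/def2-SVP, in electronic energy. Turning to the other solvent, the barrier, counted from the separated molecules, rises by 1.8 kcal/mol on the way from the gas phase into a conductor-like polarizable continuum model of toluene, at B3LYP-D3(BJ)/def2-SVP, in electronic energy. With its second model, the barrier, counted from the separated molecules, moves by 0.0 kcal/mol on the way from the gas phase into the SMD (solvation model based on density) continuum model of toluene, at B3LYP-D3(BJ)/def2-SVP, in electronic energy: the two values count as about the same.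

Where does the step lead? The step has a -59.2 kcal/mol reaction energy between the minima at the two ends of the path, in electronic energy at ωB97M-V/def2-TZVP//B3LYP-D3(BJ)/def2-SVP in the gas phase. The same path has a -61.0 kcal/mol reaction energy between the minima at the two ends of the path, in electronic energy at B3LYP-D3(BJ)/def2-SVP in the gas phase.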